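`[H]/N=[C:9](/C)[O:5][CH:7]=O`

Which bonds have to be made and broken among the named atoms C9, O5, C7 and H7 in `[H]/N=[C:9](/C)[O:5][CH:7]=O>>[H]/N=[CH:9]/C.O=[C:7]=[O:5]`? What changes in this step is this: a carbon-hydrogen bond forms, a carbon-hydrogen bond breaks, a carbon-oxygen bond breaks and a carbon-oxygen single bond becomes a double bond; the class of this step holds steps that start from one molecule, taken from two public data sets and computed anew, that share one pattern of such changes with it. The class takes in which changing bonds share an atom and leaves out all else in a structure; in size the members go up to 9 non-hydrogen atoms.

What is the reactant? It is one open-chain molecule, `[H]/N=[C:9](/C)[O:5][CH:7]=O`. C9 carries a methyl group, a double bond to a nitrogen that bears one hydrogen, and O5. O5 joins C9 to C7, the carbon of a formyl group, and C7 carries H7 and a double bond to its own oxygen.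

Which atom takes part in which change? H7 passes from C7 to C9: C7-H7 breaks and C9-H7 forms. C9-O5 breaks as well, and O5-C7 rises to a double bond. At the saddle point C9, O5, C7 and H7 form a ring of four atoms.

What is new on the product side? One molecule has become two. C9 bears the former H7 where O5 stood, in the imine `[H]/N=C/C`. C7 has lost H7 and bears two double-bonded oxygens, O5 among them, in carbon dioxide `O=C=O`.

Barriers from the minimum at the reactant end of the path, in electronic energy, in the gas phase, on geometries optimised at B3LYP-D3(BJ)/def2-SVP. Between M06-2X/def2-TZVP and ωB97M-V/def2-TZVP this step's barrier moves by -2.4 kcal/mol: from 62.1 kcal/mol to 59.7 kcal/mol. Among the 64 steps of its class computed alike the median move is -2.3 kcal/mol; between -2.9 kcal/mol and -1.5 kcal/mol lie eight of ten: this step lies inside that span. The barrier at ωB97M-V/def2-TZVP of a next step computed alike is estimated by its barrier at M06-2X/def2-TZVP with the class's median added, give or take 0.8 kcal/mol: it held in eight of ten or more of these steps. Two distances for this step: 2.4 kcal/mol between its barriers at M06-2X/def2-TZVP and at ωB97M-V/def2-TZVP as they stand, 0.1 kcal/mol once the median is added (59.8 kcal/mol): the latter is within the allowance. The 64 steps counted include this step.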